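Look at the two molecules as drawn before you think of any energy. The first is `COC(=O)[N-:5][N+:2](C)=[CH2:3]`. Its methylene carbon C3 is doubly bonded to N2, which bears a methyl group and a formal positive charge. Next to N2 sits N5, formally negative and attached to the carbonyl carbon of a methoxycarbonyl group. The second molecule is `C[Se][CH:6]=[CH2:4]`. Here C6 carries the methylseleno group and C4 is a plain methylene end.

What has to happen? C3-C6 forms and N5-C4 forms, and the product `COC(=O)[N:5]1[N:2](C)[CH2:3][C@@H:6]([Se]C)[CH2:4]1` contains a five-membered ring. The shape of the transition state is exo.

How high would you put the climb? The forecaster reasoned that the selenium lone pairs lift the filled orbital of the alkene. It reasoned that the partner with its carbamate group pairs well with such an alkene, so the barrier should be small. For the reaction energy, the forecaster argued that two pi bonds are exchanged for two sigma bonds in an unstressed ring, so the step should release much energy. It thought that the lost delocalisation into the carbamate would take something back.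

Now we need a convention: energies are given in electronic energy at ωB97M-V/def2-TZVP//B3LYP-D3(BJ)/def2-SVP in the gas phase, unless something else is named, and a barrier is counted from the separated molecules. For the height of the saddle point, the blind forecast of 13.0 kcal/mol for the barrier in electronic energy above the separated molecules at ωB97M-V/def2-TZVP//B3LYP-D3(BJ)/def2-SVP in the gas phase was 5.1 kcal/mol too high. Turning to the product side, the blind forecast of -36.0 kcal/mol for the reaction energy in electronic energy between the separate, relaxed molecules of the two sides at ωB97M-V/def2-TZVP//B3LYP-D3(BJ)/def2-SVP in the gas phase was 14.7 kcal/mol too high.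

Is that one barrier the whole answer? You can evaluate the same geometries with other methods: keeping the structures of the saddle point and of the minima on both sides as B3LYP-D3(BJ)/def2-SVP gave them, the barrier in electronic energy above the separated molecules in the gas phase is 2.7 kcal/mol at B3LYP-D3(BJ)/def2-SVP, 11.7 kcal/mol at B3LYP/6-31G(d), 4.9 kcal/mol at M06-2X/6-31G(d), 9.1 kcal/mol at M06-2X/def2-TZVP and 7.9 kcal/mol at ωB97M-V/def2-TZVP. Take the shifts one at a time. To begin, in electronic energy in the gas phase, the change from B3LYP-D3(BJ)/def2-SVP to B3LYP/6-31G(d)//B3LYP-D3(BJ)/def2-SVP raises the barrier, counted from the separated molecules, by 9.0 kcal/mol. With the other functional and the small basis, in electronic energy in the gas phase, the change from B3LYP-D3(BJ)/def2-SVP to M06-2X/6-31G(d)//B3LYP-D3(BJ)/def2-SVP raises the barrier, counted from the separated molecules, by 2.2 kcal/mol. Finally, in electronic energy in the gas phase, the change from B3LYP-D3(BJ)/def2-SVP to M06-2X/def2-TZVP//B3LYP-D3(BJ)/def2-SVP raises the barrier, counted from the separated molecules, by 6.4 kcal/mol.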